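Study note to self, the step under the lens: `FC(F)[C:8]1=[C:9](c2ccccc2)[O:5][C:6](=[O:7])[C:2]1=[O:10]>>[O+:7]#[C-:6].FC(F)[C:8]([C:9](c1ccccc1)=[O:5])=[C:2]=[O:10]`.

On seeing these structures the forecaster thought that the ring should simply unfold as C6 leaves. As drawn, from left to right, this step is a loss of carbon monoxide from a furan-2,3-dione to an alpha-oxoketene.

Reading the drawing first. The reactant is a five-membered ring of C2, C6, O5, C9 and C8. C6 carries the carbonyl oxygen O7, C2 carries O10, C9 carries the phenyl group and C8 the difluoromethyl group, and C8 and C9 share the ring double bond. O5-C6 and C6-C2 both end on C6, so those two breaks set C6 and O7 free as carbon monoxide. In the open fragment O5-C9 rises to a double bond, C2-C8 rises to a double bond, and C8-C9 drops to a single bond; in the leaving unit C6-O7 rises to a triple bond. C2 becomes the central carbon of the ketene, with O10 on one side and C8 on the other, and the phenyl group stays on C9, next to the new carbonyl oxygen O5.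

The forecaster reasoned that all of this would run as one concerted electron shift. It reasoned that lone pairs on O5 and O10 would assist the electron flow and that this would keep the barrier in check. It argued that the bond joining the adjacent carbonyl carbons C6 and C2 would be intrinsically weak. The phenyl group on C9 should stabilise the acyl fragment through conjugation with the forming carbonyl, and the difluoromethyl group on C8 should not hinder the process. The forecaster judged from these points what the barrier should be.

For the geometry the forecaster reasoned that breaking O5-C6 would let O5 become a carbonyl oxygen, and that C6-C2 would still tie the departing carbon monoxide to the ketene carbon. The forecaster guessed a length for each bond on that reasoning. With both bonds stretched and the ketene unfinished, the forecaster pictured a transition state midway along the path.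

Now the calculation, energy first. For all that comes, the level is ωB97M-V/def2-TZVP//B3LYP-D3(BJ)/def2-SVP in the gas phase and the energies are given in electronic energy, unless something else is named; a barrier is counted from the minimum at the reactant end of the path. The climb to the transition state comes out as a 31.3 kcal/mol barrier in electronic energy above the minimum at the reactant end of the path at ωB97M-V/def2-TZVP//B3LYP-D3(BJ)/def2-SVP in the gas phase. The blind forecast of 32.0 kcal/mol for the barrier in electronic energy above the minimum at the reactant end of the path at ωB97M-V/def2-TZVP//B3LYP-D3(BJ)/def2-SVP in the gas phase came out 0.7 kcal/mol too high, which counts as a hit. The step as a whole carries a 16.3 kcal/mol reaction energy in electronic energy between the minima at the two ends of the path at ωB97M-V/def2-TZVP//B3LYP-D3(BJ)/def2-SVP in the gas phase.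

Next question: how long are the two breaking bonds at the saddle? The reactant ring has an O5-C6 distance of 1.39 Å at the reactant end of the path and a C6-C2 distance of 1.55 Å. The optimised transition state has an O5-C6 distance of 2.17 Å at the transition state. The forecast of 2.00 Å for O5-C6 came out 0.17 Å too short. The other breaking bond shows a C6-C2 distance of 2.19 Å. The forecast of 1.80 Å for C6-C2 came out 0.39 Å too short.

How far has each bond come? For this part, charges are IAO charges and bond orders are Wiberg bond orders in the IAO basis, at B3LYP-D3(BJ)/def2-SVP. The two breaking bonds show an O5-C6 bond order of 0.18 at the transition state and a C6-C2 bond order of 0.28. The rest of the ring shows an O5-C9 bond order of 1.64, a C2-C8 bond order of 1.45 and a C8-C9 bond order of 1.11. The leaving unit has a C6-O7 bond order of 2.43, and the ketene carbonyl has a C2-O10 bond order of 2.00.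

Charges, atom by atom. The leaving carbon goes from C6 with a charge of 0.47 e at the reactant end of the path to C6 with a charge of 0.24 e at the transition state. The ring oxygen goes from O5 with a charge of -0.31 e at the reactant end of the path to O5 with a charge of -0.41 e at the transition state. The future ketene carbon goes from C2 with a charge of 0.29 e at the reactant end of the path to C2 with a charge of 0.44 e at the transition state.

Last, the look of the path. Along the path the bonds change in one stage, with a synchronicity of 0.91 at the transition state. O5-C6 has made 82% of its change in bond order at the transition state, and C6-C2 has made 69% of its change in bond order. On average the two breaking bonds stand at 75% of their change in bond order. The blind forecast that the transition state would be central does not hold: the saddle point is late.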